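Reading straight off the drawing, labels in place: `c1ccc(Oc2cccc[c:5]2[N+:7]#[C-:2])cc1>>c1ccc(Oc2cccc[c:5]2[C:2]#[N:7])cc1`. As drawn, from left to right, this step is a rearrangement of an isocyanide to a nitrile.

Left side first. The molecule is a benzene ring with two substituents on neighbouring ring carbons. One is a phenoxy group, whose oxygen links this ring to a second benzene ring. The other is the isocyano group, attached at the ring carbon C5. C5 bears no hydrogen. Its ring neighbours are the carbon bearing the phenoxy oxygen on one side and a carbon with a hydrogen on the other. N7 is the atom bonded to C5, and it carries the formal positive charge. C2 is the terminal atom, with the formal negative charge; its one partner is N7, through a triple bond.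

Right side now. The molecule is the nitrile: the same two rings and the same oxygen link, with a cyano group on C5. Here C2 stands between the two other reacting atoms, bonded to C5 and triply bonded to N7. N7 is the terminal atom, and neither it nor C2 carries a formal charge. Both sides are neutral molecules with the same atoms, so the two are isomers.

Two bonds change. C5-C2 forms, a new bond from the ring carbon to the carbon of the cyano group. C5-N7 breaks, which detaches the ring carbon from nitrogen.

A reaction energy is the difference between the reactant and the product, each at its lowest located minimum; one set of geometries, optimised at B3LYP-D3(BJ)/def2-SVP, serves both levels; the energies are electronic, in the gas phase.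

This step's reaction energy reads -20.3 kcal/mol at B3LYP-D3(BJ)/def2-SVP and -21.8 kcal/mol at B3LYP-D3(BJ)/def2-TZVP, a shift of -1.5 kcal/mol.

Among the 192 steps counted for this class, shifts run from -1.7 kcal/mol to -1.3 kcal/mol in eight cases of ten, with a median of -1.6 kcal/mol; this step, one of those counted, lies inside that span.

As to a further step of the class, its reaction energy at B3LYP-D3(BJ)/def2-SVP less 1.6 kcal/mol stands for the one at B3LYP-D3(BJ)/def2-TZVP; 0.3 kcal/mol is the margin, as far as that span reaches from the median; the margin tells how well the one level can stand in for the other in this class, not how accurate either is.

This step by the rule: -20.3 kcal/mol less 1.6 kcal/mol comes to -21.9 kcal/mol; the value computed at B3LYP-D3(BJ)/def2-TZVP is -21.8 kcal/mol, a gap of 0.1 kcal/mol, inside the margin.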